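Look at what sits on the reacting atoms in this reaction as drawn: `C=[C:9]1C[C:1](C)=[C:8](N)[O:3]1>>C=[C:9]1C[C:1]1(C)[C:8](N)=[O:3]`. On the left you have a five-membered ring of four carbons and O3, where C8 bears an amino group, C1 bears a methyl group and C9 bears a methylene group through a double bond outside the ring. What changes in this step is this: a carbon-carbon bond forms, a carbon-oxygen bond breaks, a carbon-oxygen single bond becomes a double bond and a carbon-carbon double bond becomes a single bond; the class of this step holds steps that start from one molecule, taken from a public data set and computed anew, that share one pattern of such changes with it. Membership goes by the changing bonds and by which of them share an atom, not by what else the molecule bears; the largest member has 10 non-hydrogen atoms.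

Which atoms carry these changes? In the reactant O3 is bonded to both C8 and C9, C1 and C8 share the double bond of the ring, and one ring carbon with two hydrogens links C1 to C9. What happens to the ring oxygen? C9-O3 breaks, and C8-O3 rises to a double bond. And the carbons? C9-C1 forms, and C8-C1 drops to a single bond. At the saddle point the reacting atoms C9, C1, C8 and O3 form a ring of four atoms. What is new in the product? It holds a three-membered ring of C1, C9 and the carbon that links them, and C1 now bears C8 outside that ring as the carbon of a primary amide group.

Counted from the minimum at the reactant end of the path: electronic energies, gas phase, geometries from B3LYP-D3(BJ)/def2-SVP throughout. This step's barrier is 59.5 kcal/mol at B3LYP-D3(BJ)/def2-SVP and 62.1 kcal/mol at ωB97M-V/def2-TZVP: it moves by +2.6 kcal/mol. Among the 82 steps of its class computed alike the median move is +1.4 kcal/mol; between -0.2 kcal/mol and +2.8 kcal/mol lie eight of ten: this step lies inside that span. The class's median move, +1.4 kcal/mol, is smaller than the allowance, so it is the allowance that counts; what carries over to a next step computed alike is the barrier at B3LYP-D3(BJ)/def2-SVP plus the class's median, with an allowance of 1.6 kcal/mol, as an estimate of the barrier at ωB97M-V/def2-TZVP: the sum lay that near in eight of ten or more of the steps counted. If nothing is added, this step's barrier at B3LYP-D3(BJ)/def2-SVP is 2.6 kcal/mol off the one at ωB97M-V/def2-TZVP; with the median added the sum reads 60.9 kcal/mol and misses by 1.2 kcal/mol: within the allowance. The 82 steps counted include this step.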